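Let us put the step on the board: `C/[CH:4]=[CH:2]/[CH:1]=[CH:6]/C=O.FC(F)[CH:9]=[O:7]>>C[C@H:4]1[CH:2]=[CH:1][C@@H:6](C=O)[C@H:9](C(F)F)[O:7]1`. Before any energy, we read the structures as drawn. A methyl group sits on C4 and a formyl group on C6, and these two carbons are the ends of the four-carbon chain. The other molecule carries a difluoromethyl group on C9, the carbon of its carbonyl group. The step drawn here, read from left to right, is a hetero-Diels-Alder reaction of a diene with a heterodienophile. Two bonds form, C6-C9 and C4-O7, and C4, C2, C1, C6, C9 and O7 close a ring of six atoms. C9-O7 drops to a single bond, and so do C2-C4 and C6-C1, while C1-C2 rises to a double bond. The transition state on the board is exo, with difluoromethyl as the reference group, and the formyl group on C6 is s-cis to the reacting C6-C1 double bond.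

How high is the barrier of this step? And which number do we mean, when one saddle point can be quoted in several ways? We need a convention: energies are given in electronic energy at ωB97M-V/def2-TZVP//B3LYP-D3(BJ)/def2-SVP in the gas phase and a barrier is counted from the separated molecules, unless something else is named. On that footing, the calculation gives a barrier of 18.5 kcal/mol in electronic energy above the separated molecules at ωB97M-V/def2-TZVP//B3LYP-D3(BJ)/def2-SVP in the gas phase.

Now we walk through the kinds of energy, one at a time. Zero-point energy is the vibrational energy that a molecule retains even at absolute zero. With that term included, the saddle point stands at a barrier of 20.7 kcal/mol in electronic energy with zero-point energy above the separated molecules at ωB97M-V/def2-TZVP//B3LYP-D3(BJ)/def2-SVP in the gas phase. Enthalpy comes next, and here we find a barrier of 19.6 kcal/mol in enthalpy above the separated molecules at ωB97M-V/def2-TZVP//B3LYP-D3(BJ)/def2-SVP in the gas phase. What about free energy? The harmonic treatment yields a barrier of 34.7 kcal/mol in free energy (harmonic, 1 atm) above the separated molecules at ωB97M-V/def2-TZVP//B3LYP-D3(BJ)/def2-SVP in the gas phase. Handling the low modes after Grimme, we arrive at a barrier of 34.9 kcal/mol in free energy (low modes after Grimme, 1 atm) above the separated molecules at ωB97M-V/def2-TZVP//B3LYP-D3(BJ)/def2-SVP in the gas phase. Then we turn to the other standard state, where the harmonic treatment has a barrier of 32.8 kcal/mol in free energy (harmonic, 1 M) above the separated molecules at ωB97M-V/def2-TZVP//B3LYP-D3(BJ)/def2-SVP in the gas phase. The low-mode treatment in that standard state has a barrier of 33.0 kcal/mol in free energy (low modes after Grimme, 1 M) above the separated molecules at ωB97M-V/def2-TZVP//B3LYP-D3(BJ)/def2-SVP in the gas phase. Stated as a shift for that same kind of energy, going from electronic energy to free energy (low modes after Grimme, 1 M) at B3LYP-D3(BJ)/def2-SVP in the gas phase raises the barrier, counted from the separated molecules, by 14.5 kcal/mol.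

Next we keep the geometries and ask what other levels of theory give. With the saddle point and the minima on both sides kept as optimised at B3LYP-D3(BJ)/def2-SVP, the barrier in electronic energy above the separated molecules in the gas phase comes to 11.6 kcal/mol at B3LYP-D3(BJ)/def2-SVP, 11.4 kcal/mol at B3LYP-D3(BJ)/6-31G(d), 18.3 kcal/mol at M06-2X/def2-TZVP, 15.5 kcal/mol at PBE0-D3(BJ)/def2-TZVP and 18.5 kcal/mol at ωB97M-V/def2-TZVP. We take these one by one against the geometry's own level. For the smaller basis set, in electronic energy in the gas phase, the change from B3LYP-D3(BJ)/def2-SVP to B3LYP-D3(BJ)/6-31G(d)//B3LYP-D3(BJ)/def2-SVP moves the barrier, counted from the separated molecules, by 0.2 kcal/mol: the two values count as about the same. Our next comparison is this one: in electronic energy in the gas phase, the change from B3LYP-D3(BJ)/def2-SVP to M06-2X/def2-TZVP//B3LYP-D3(BJ)/def2-SVP raises the barrier, counted from the separated molecules, by 6.7 kcal/mol. The last comparison runs the same way: in electronic energy in the gas phase, the change from B3LYP-D3(BJ)/def2-SVP to PBE0-D3(BJ)/def2-TZVP//B3LYP-D3(BJ)/def2-SVP raises the barrier, counted from the separated molecules, by 3.9 kcal/mol.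

Where does the step lead? The geometry's own level gives a -21.8 kcal/mol reaction energy in electronic energy between the minima at the two ends of the path at B3LYP-D3(BJ)/def2-SVP in the gas phase. The calculation finds a -26.8 kcal/mol reaction energy in electronic energy between the minima at the two ends of the path at ωB97M-V/def2-TZVP//B3LYP-D3(BJ)/def2-SVP in the gas phase.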